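`C[S@@:5](=[O:1])[C@:7](C)(c1ccccc1)[CH3:8]`

Sulfur S5 in `C[S@@](=O)C(C)(C)c1ccccc1` carries three groups as drawn: a methyl group, the oxygen O1 on a double bond, and the carbon C7. S5 also bears a stereo mark. C7 has no hydrogen of its own; its four neighbours are S5, a phenyl ring, a methyl group and a second methyl group, C8, which is the one that reacts. One of the three hydrogens on C8 is H8. Walk from O1 through S5 and C7 to C8 and you reach H8, so the oxygen and the hydrogen it picks up belong to the same molecule, linked by that short chain of atoms. No second reagent stands on the left. The whole change is drawn as `C[S@@:5](=[O:1])[C@:7](C)(c1ccccc1)[CH3:8]>>C[S:5][OH:1].C[C:7](c1ccccc1)=[CH2:8]`. The step drawn here, read from left to right, is a sulfoxide syn elimination.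

Two bonds break and one forms. The H8-C8 bond breaks and the H8-O1 bond forms, so the hydrogen passes from carbon to oxygen. The C7-S5 bond breaks, which leaves two molecules. C8-C7 rises to a double bond. The sulfur-oxygen link, drawn double on the left, is drawn single on the right. The phenyl ring, the methyl group on sulfur and the other methyl group on C7 stay as they were. What comes out is `C[S:5][OH:1]`, a sulfenic acid in which O1 now bears the former H8 and S5 has two neighbours, and `[CH2:8]=[C:7](C)c1ccccc1`, an alkene in which C7 bears the phenyl ring and a methyl group and C8 is a methylene end.

Both barriers are electronic energies in the gas phase, counted from the reactant at its lowest located minimum, on geometries from B3LYP-D3(BJ)/def2-SVP. This step's barrier reads 19.6 kcal/mol at B3LYP-D3(BJ)/def2-SVP and 25.9 kcal/mol at B3LYP-D3(BJ)/def2-TZVP, a move by +6.3 kcal/mol. Of its class 62 steps are computed alike: for them that move has a median of +6.5 kcal/mol, and eight of ten lie between +5.8 kcal/mol and +7.3 kcal/mol: this step lies inside that span. For a next step of this class computed alike: add the class's median to the barrier at B3LYP-D3(BJ)/def2-SVP and allow for 0.8 kcal/mol: in eight of ten or more of these steps the sum lay that near the barrier at B3LYP-D3(BJ)/def2-TZVP. For this step the sum is 26.1 kcal/mol and the barrier at B3LYP-D3(BJ)/def2-TZVP 25.9 kcal/mol: 0.2 kcal/mol apart, within the allowance; with nothing added the two barriers lie 6.3 kcal/mol apart; this step is itself among the 62 steps counted. With the geometries unchanged, a better level, ωB97M-V/def2-TZVP, gives this step a barrier of 34.3 kcal/mol.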